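What does the barrier of this step come to in two kinds of calculation, and what do I allow for on a next step of its class?

Begin with the groups drawn on the reacting atoms of `C[CH:5]([OH:9])[N:7](N)[CH:4]=O>>C/[CH:5]=[N:7]/N.O=[CH:4][OH:9]`. The steps of its class are taken from two public data sets and computed anew: those in which the same pattern of bonds between the same elements forms, breaks and changes in order.

Now read the left side slowly. The reactant is a formamide whose nitrogen, N7, carries two further groups: an amino group and the carbon C5. So N7 has three neighbours, namely the formyl carbon C4, the amino nitrogen and C5. C5 is a saturated carbon with four neighbours: N7, the hydroxyl oxygen O9, a methyl group and one hydrogen. C4 bears its carbonyl oxygen and one hydrogen besides N7. The hydroxyl group on C5 and the formyl group on N7 therefore stand on adjacent atoms, and the chain O9, C5, N7, C4 links the two atoms that are to be joined. The reactant is drawn open-chain and uncharged.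

The right side holds two molecules, so the reactant comes apart in this step. C4-O9 forms and N7-C4 breaks, so C4 leaves as formic acid, bearing the hydroxyl group where N7 stood. C5-O9 breaks and C5-N7 rises to a double bond, so the other product is the hydrazone of acetaldehyde, with the methyl group and a hydrogen on C5 and the amino group on N7. At the saddle point the reacting atoms C4, O9, C5 and N7 form a ring of four atoms.

Geometries from B3LYP-D3(BJ)/def2-SVP; on them electronic energies in the gas phase, barriers from the minimum at the reactant end of the path. This step's barrier is 60.5 kcal/mol at M06-2X/def2-TZVP and 56.8 kcal/mol at ωB97M-V/def2-TZVP: it moves by -3.7 kcal/mol. In its class, 143 steps computed alike, the same change comes to -3.2 kcal/mol in the median and to between -3.8 kcal/mol and -2.0 kcal/mol in eight of ten: this step lies inside that span. What to allow for on a next step of this class computed alike: 1.2 kcal/mol around the barrier at M06-2X/def2-TZVP with the class's median added, as in eight of ten or more of these steps. For this step too the sum came within the allowance: 57.3 kcal/mol, 0.5 kcal/mol from its barrier at ωB97M-V/def2-TZVP; without the median added the miss is 3.7 kcal/mol; this step is one of the 143 steps counted.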